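The case under discussion is the step `CCC(=O)/[C:2]([CH3:6])=[CH:8]/[CH:1]=[N:3]/C>>CCC(=O)[C:2](=[CH2:6])/[CH:8]=[CH:1]\[NH:3]C`. At once the forecaster pictured H6 moving within one molecule along the conjugated chain from C6 to N3.

As drawn, from left to right, this step is a [1,5] sigmatropic shift of hydrogen from a methyl group, cis to the imine carbon and facing the lone pair of nitrogen, to the nitrogen of a 1-azadiene, giving a dienamine.

The drawing fixes what has to change. H6 is one of the three hydrogens of the methyl group at C6, and C2 also bears the ketone, which is drawn alike on both sides. N3 carries a methyl group of its own and, on the right, the former H6 as well. In the drawing H6-C6 breaks and H6-N3 forms, C6-C2 and C8-C1 each rise to a double bond, and C2-C8 and C1-N3 each drop to a single bond.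

From these structures the forecaster reasoned that the strong carbon-hydrogen bond would make the shift slow. It argued that nitrogen at the end of the chain should ease the shift somewhat, since its lone pair would be a good acceptor and the new nitrogen-hydrogen bond would be strong. It judged that these two considerations would set the height of the barrier. The forecaster then weighed the two ends of the step. It reasoned that the loss of the carbon-nitrogen double bond would be roughly compensated by new conjugation of the methylene, and that the step would be close to thermoneutral. A central transition state should follow from that, with H6 shared about equally between C6 and N3. The forecaster expected a slightly asymmetric arrangement, with a definite length guessed for each of H6-C6 and H6-N3.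

Three questions now go to the calculation: how high the barrier stands, how long the two bonds to H6 are at the saddle point, and where along the path that point lies.

The optimised saddle point has a single imaginary frequency of 1807i cm-1, and the path runs in one stage. For the energies, what follows is electronic energy at ωB97M-V/def2-TZVP on geometries from B3LYP-D3(BJ)/def2-SVP in the gas phase, with each barrier counted from the reactant at its lowest located minimum, wherever nothing else is named. The calculation gives a barrier of 31.8 kcal/mol at ωB97M-V/def2-TZVP//B3LYP-D3(BJ)/def2-SVP in the gas phase, in electronic energy, above the reactant at its lowest located minimum. The blind forecast of 32.0 kcal/mol for the barrier in electronic energy above the reactant at its lowest located minimum at ωB97M-V/def2-TZVP//B3LYP-D3(BJ)/def2-SVP in the gas phase lies 0.2 kcal/mol over the calculated value and counts as a hit. Between the two ends of the step stands a reaction energy of 5.2 kcal/mol at ωB97M-V/def2-TZVP//B3LYP-D3(BJ)/def2-SVP in the gas phase, in electronic energy, between the reactant and the product, each at its lowest located minimum. At this level the step is more uphill than the forecaster's guess of close to thermoneutral.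

The geometry comes next, beginning at the carbon that gives up H6. The computed path opens with an H6-C6 distance of 1.10 Å at the reactant end of the path, and the saddle point has an H6-C6 distance of 1.40 Å at the transition state. The forecast of 1.40 Å for H6-C6 is exactly the calculated value and counts as a hit. On the nitrogen side the path closes with an H6-N3 distance of 1.02 Å at the product end of the path, and the saddle point has an H6-N3 distance of 1.31 Å at the transition state. The forecast of 1.30 Å for H6-N3 is 0.01 Å shorter than the calculated value and counts as a hit.

Distances alone leave open how much of each bond remains, and for that the electronic description is needed. Here by bond order is meant the Wiberg bond order in the IAO basis, by charge the IAO charge, at B3LYP-D3(BJ)/def2-SVP. The two bonds to the migrating hydrogen come out with an H6-C6 bond order of 0.44 at the transition state and an H6-N3 bond order of 0.45. Along the chain the saddle point has a C6-C2 bond order of 1.32 and a C8-C1 bond order of 1.34. The other two chain bonds come in with a C2-C8 bond order of 1.43 and a C1-N3 bond order of 1.54.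

The atoms at the centre of the transfer can be followed as well. H6 carries a charge of 0.15 e on H6 at the reactant end of the path and a charge of 0.21 e on H6 at the transition state. The carbon it leaves has a charge of -0.40 e on C6 at the reactant end of the path and a charge of -0.44 e on C6 at the transition state. The nitrogen it reaches has a charge of -0.25 e on N3 at the reactant end of the path and a charge of -0.25 e on N3 at the transition state.

The motion across the saddle point divides as follows: H6-N3 makes up 52% of the stretching of the two forming and breaking bonds in the imaginary mode, and H6-C6 makes up 48% of the stretching of the two forming and breaking bonds in the imaginary mode. Progress along the bond orders is the last matter to examine. Here H6-C6 has covered 54% of the way to its product bond order at the transition state, and H6-N3 has covered 50% of the way to its product bond order. On average the two forming and breaking bonds stand at 52% of their change in bond order. H6-C6 and H6-N3 are about equally far along at the transition state. On the look of the saddle point, the blind forecast that the transition state would be central holds: this is a central transition state.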